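Start with the groups beside the turning bond. In each drawing a benzene ring offers a chlorine on one flank and a hydrogen on the other, and it joins a heterocycle that belongs to a fused pair. You have `Clc1c[c:3](Cl)[c:6](-[c:1]2[n:5]nc3sc(CCc4ccccc4)[n:4][n:8]32)[cH:7]c1` (case A) and `CCNC(=O)c1sc2nc(N)[n:17][c:10](-[c:13]3[c:9]([Cl:14])cc(Cl)c[cH:15]3)[c:16]2[cH:11]1` (case B) in front of you. The origin of the energies and structures is OrbMol v2 (a neural network potential). The benzene side is alike in both drawings, and each heterocycle offers one bare nitrogen to the turning bond. The partner is where they part ways: a triazole fused to a thiadiazole in case A, a pyrimidine fused to a thiophene in case B. Each shows the passage of two joined aromatic rings through one plane. What exactly flanks each axis? Around C1-C6 of case A, N5 is bare, N8 belongs to a fused ring, C7 bears a hydrogen and C3 bears a chlorine. Next to the axis of case B, N17 is bare, C16 belongs to a fused ring, C15 bears a hydrogen and C9 bears a chlorine.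

Now walk case A through the plane. Which atoms meet? Going through the plane brings N8 of case A past C7 and N5 past C3. The twist of one ring against the other of case A moves from about 45° through 7° at the top of the barrier to about 55°. What does that crossing cost? The zero is the starting minimum, in gas-phase electronic energy. On that scale you read a 2.6 kcal/mol barrier for case A. Each barrier comes from one starting conformer only. Where does the step finish? The step of case A ends 1.0 kcal/mol above its start. The potential imitates ωB97M-V with def2-TZVPD. And which atoms meet at the top? On the edge where N8 of case A faces C7, the closest contact at the top of the barrier is N4···H7 at 2.21 Å.

Next take the second drawing, where a carbon of the fused system stands in the place that N8 held. Which atoms pass which? Going through the plane brings C16 of case B past C15 and N17 past C9. The twist about C10-C13 of case B moves from about 60° through 0° at the top of the barrier to about 60°. At the top of the barrier the torsion C16-C10-C13-C9 of case B comes to -179°. Which contacts appear on the two edges? Where C16 of case B passes C15, the nearest approach is H11···H15 at 1.71 Å. On the edge where N17 of case B faces C9, the closest contact at the top of the barrier is N17···Cl14 at 2.82 Å. What happens to the frame around the axis? The angle C16-C10-C13 of case B goes from 121° in the starting form to 126° at the top of the barrier and to 121° in the final form. C10-C13 of case B goes from 1.49 Å in the starting form to 1.50 Å at the top of the barrier and to 1.49 Å in the final form. And the price? The energy profile gives a climb of 9.9 kcal/mol to the saddle point for case B. One transition state was located in each molecule, and others may exist. How does the step finish? End minus start of case B is 0.1 kcal/mol, too little to call one the lower.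

Which climb is the higher one? The barrier of case B is 7.3 kcal/mol higher than that of case A. Look at the far ends of the drawings as well: a phenylethyl chain sits on the thiadiazole in case A, while an ethyl amide on the thiophene and an amino group on the pyrimidine sit in case B. These molecules differ in more than the groups next to the axis.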